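`C[C:6](C)([S@@+:1]([CH2-:3])[c:4]1ccccc1Cl)[CH3:7]`

The question is how high the barrier of the step below is, and which number that word stands for. In the reactant, S1 carries a positive formal charge and three groups: C3, a methylene end with a negative formal charge; an ortho-chlorophenyl ring, bound through C4; and a tert-butyl group, bound through C6. C7 is one of the methyl carbons of that tert-butyl group, and it bears H7. The reaction as drawn is `C[C:6](C)([S@@+:1]([CH2-:3])[c:4]1ccccc1Cl)[CH3:7]>>Clc1cccc[c:4]1[S:1][CH3:3].C[C:6](C)=[CH2:7]`. As drawn, from left to right, this step is an alpha',beta elimination of a free sulfonium ylide over five centres, the ylide carbon taking the beta hydrogen, giving an alkene and a sulfide. H7-C3 forms, while H7-C7 and C6-S1 break, and C7-C6 rises to a double bond.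

From the structures one would expect C3 to act as a strong internal base. The forecaster reasoned that the C6-S1 bond would be weak, since it joined a tertiary carbon to a positive sulfur. The forecaster thought that the ring on sulfur would help it accept electron density. It argued that the cyclic path would allow a roughly linear proton transfer. The forecaster argued that proton transfer, carbon-sulfur cleavage and pi-bond formation would have to be synchronized, and that taking a hydrogen from an unactivated methyl should cost something. The forecaster judged these factors against each other to reach its figure for the barrier. The forecaster reasoned that a charge-separated ylide would be a high-energy species. It expected the two closed-shell neutral products to recover more than the broken bonds would cost, and it expected them to lie below the ylide.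

For the numbers, unless something else is named, barriers are counted from the reactant at its lowest located minimum and given in electronic energy, in the gas phase, at ωB97M-V/def2-TZVP//B3LYP-D3(BJ)/def2-SVP. The calculation gives the saddle point a barrier of 19.2 kcal/mol above the reactant at its lowest located minimum, in electronic energy at ωB97M-V/def2-TZVP//B3LYP-D3(BJ)/def2-SVP in the gas phase. The blind forecast of 21.0 kcal/mol for the barrier in electronic energy above the reactant at its lowest located minimum at ωB97M-V/def2-TZVP//B3LYP-D3(BJ)/def2-SVP in the gas phase lies 1.8 kcal/mol over the calculated value and counts as a hit.

The bare electronic figure is the starting point for the other kinds of energy. The first correction brings a barrier of 17.1 kcal/mol above the reactant at its lowest located minimum, in electronic energy with zero-point energy at ωB97M-V/def2-TZVP//B3LYP-D3(BJ)/def2-SVP in the gas phase. The enthalpy of activation is the difference in enthalpy between the saddle point and the reactant, which includes the zero-point and thermal energy terms. For this quantity the step has a barrier of 16.8 kcal/mol above the reactant at its lowest located minimum, in enthalpy at ωB97M-V/def2-TZVP//B3LYP-D3(BJ)/def2-SVP in the gas phase. Free energy comes next, with a barrier of 17.2 kcal/mol above the reactant at its lowest located minimum, in free energy (harmonic, 1 atm) at ωB97M-V/def2-TZVP//B3LYP-D3(BJ)/def2-SVP in the gas phase. The treatment of the low modes then gives a barrier of 17.3 kcal/mol above the reactant at its lowest located minimum, in free energy (low modes after Grimme, 1 atm) at ωB97M-V/def2-TZVP//B3LYP-D3(BJ)/def2-SVP in the gas phase. A change of standard state gives a barrier of 17.2 kcal/mol above the reactant at its lowest located minimum, in free energy (harmonic, 1 M) at ωB97M-V/def2-TZVP//B3LYP-D3(BJ)/def2-SVP in the gas phase and a barrier of 17.3 kcal/mol above the reactant at its lowest located minimum, in free energy (low modes after Grimme, 1 M) at ωB97M-V/def2-TZVP//B3LYP-D3(BJ)/def2-SVP in the gas phase.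

Turning to the level of theory, the barrier in electronic energy above the reactant at its lowest located minimum in the gas phase, always with the saddle point and the minima on both sides as optimised at B3LYP-D3(BJ)/def2-SVP, comes to 8.5 kcal/mol at B3LYP-D3(BJ)/def2-SVP, 14.2 kcal/mol at PBE0-D3(BJ)/def2-TZVP, 15.9 kcal/mol at ωB97X-D/6-311+G(d,p), 14.0 kcal/mol at ωB97X-D/def2-SVP and 19.2 kcal/mol at ωB97M-V/def2-TZVP. For the first comparison, set against B3LYP-D3(BJ)/def2-SVP, PBE0-D3(BJ)/def2-TZVP//B3LYP-D3(BJ)/def2-SVP raises the barrier, counted from the reactant at its lowest located minimum, by 5.7 kcal/mol; both barriers are in electronic energy in the gas phase. In the second, set against B3LYP-D3(BJ)/def2-SVP, ωB97X-D/def2-SVP//B3LYP-D3(BJ)/def2-SVP raises the barrier, counted from the reactant at its lowest located minimum, by 5.5 kcal/mol; both barriers are in electronic energy in the gas phase. In the third, set against B3LYP-D3(BJ)/def2-SVP, ωB97X-D/6-311+G(d,p)//B3LYP-D3(BJ)/def2-SVP raises the barrier, counted from the reactant at its lowest located minimum, by 7.4 kcal/mol; both barriers are in electronic energy in the gas phase.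

The step leads on to the sulfide and the alkene. The path ends with a -36.8 kcal/mol reaction energy between the minima at the two ends of the path, in electronic energy at ωB97M-V/def2-TZVP//B3LYP-D3(BJ)/def2-SVP in the gas phase. The geometries' own level gives a -41.1 kcal/mol reaction energy between the minima at the two ends of the path, in electronic energy at B3LYP-D3(BJ)/def2-SVP in the gas phase. Separation of the products yields a -30.7 kcal/mol reaction energy between the separate, relaxed molecules of the two sides, in electronic energy at ωB97M-V/def2-TZVP//B3LYP-D3(BJ)/def2-SVP in the gas phase. The blind forecast of -36.0 kcal/mol for the reaction energy in electronic energy between the separate, relaxed molecules of the two sides at ωB97M-V/def2-TZVP//B3LYP-D3(BJ)/def2-SVP in the gas phase lies 5.3 kcal/mol under the calculated value.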